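`C[N:8]=[C:9]=[N:1]CC#N.[O:2]=[CH:5][OH:7]`

Which bonds have to be made and broken at N1, C9, O2, O7 and H7 in the step `C[N:8]=[C:9]=[N:1]CC#N.[O:2]=[CH:5][OH:7]>>C/[N:8]=[C:9](/[NH:1]CC#N)[O:2][CH:5]=[O:7]`?

The step drawn here, read from left to right, is an addition of a carboxylic acid to a carbodiimide over a ring of six, giving the O-acylisourea.

Two bonds are new on the product side, N1-H7 and C9-O2, and one, O7-H7, is lost. The carbodiimide `C[N:8]=[C:9]=[N:1]CC#N` has its central carbon C9 doubly bonded to N8 and to N1; N8 carries a methyl group, and N1 carries a methylene group that bears the cyano group. The other molecule is formic acid, `[O:2]=[CH:5][OH:7]`, in which C5 holds a hydrogen of its own, a double bond to O2 and a single bond to O7, and O7 holds H7. H7 passes from O7 to N1, and N1-C9 drops to a single bond. O2, the carbonyl oxygen of the acid, now links C9 to C5: O2-C5 drops to a single bond, and C5-O7 rises to a double bond. The product `C/[N:8]=[C:9](/[NH:1]CC#N)[O:2][CH:5]=[O:7]` has C9 bonded to three atoms, N8 by a double bond, N1 and O2 by single bonds, and O7 is now the carbonyl oxygen on C5.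

Electronic energies in the gas phase are used throughout; both levels are run on one set of geometries, from B3LYP-D3(BJ)/def2-SVP; a reaction energy is the difference between the separate, relaxed molecules of the two sides.

The reaction energy of this step is -16.8 kcal/mol at B3LYP/def2-SVP, -21.4 kcal/mol at B3LYP-D3(BJ)/def2-SVP; that is a shift of -4.6 kcal/mol.

Over 71 counted steps of this class, shifts run from -6.2 kcal/mol to -4.8 kcal/mol in eight cases of ten, with a median of -5.4 kcal/mol; not among those counted, this step lies over that span.

For a further step of this class, take 5.4 kcal/mol off its reaction energy at B3LYP/def2-SVP to estimate the one at B3LYP-D3(BJ)/def2-SVP, with a margin of 0.8 kcal/mol, that span's farthest reach from its median; the margin is on the shift between the two levels alone, not on how accurate either level is.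

On this step: -16.8 kcal/mol less 5.4 kcal/mol gives -22.2 kcal/mol; the value computed at B3LYP-D3(BJ)/def2-SVP is -21.4 kcal/mol, a gap of 0.8 kcal/mol, inside the margin; the rule aside, 4.6 kcal/mol separates the value at B3LYP/def2-SVP from the value at B3LYP-D3(BJ)/def2-SVP; since the margin is the span's longer side, a step beyond the end nearer the median can still lie inside it.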